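I start with what is drawn. The ketone is `C#C[C:7](C)=[O:2]`. Its carbonyl carbon C7 carries an ethynyl group and a methyl group, and it is doubly bonded to O2. The other molecule is `[H]/N=[CH:3]/[NH2:4]`. Its carbon C3 carries H3, an imine nitrogen and the amino nitrogen N4, and N4 carries H4.

Now the bonds. C7-H3 forms. O2-H4 forms. C3-H3 breaks. N4-H4 breaks. The bond between C7 and O2 is drawn double on the left and single on the right. The bond between N4 and C3 is drawn single on the left and double on the right. The products are the alcohol `C#C[CH:7](C)[OH:2]` and `N=[C:3]=[NH:4]`. I count the reacting atoms: C3, H3, C7, O2, H4, N4. They close a ring of six atoms at the transition state.

What would one expect from the structures alone? The forecaster reasoned that H4 would move readily from nitrogen to oxygen. It reasoned that the shift of H3 from carbon to carbon would be the heavy part, since C7 should pyramidalize while C3 should change toward a cumulated carbon. The forecaster expected one hydrogen to go and then the other, so the path should show two stages through its one saddle point. For H3 itself, the forecaster expected the old bond C3-H3 to loosen before the new bond C7-H3 tightened. The forecaster thought that the step would cost energy overall, since the nitrogen partner should give up conjugation that the ketone would only partly repay. From that it expected a late transition state. The barrier was guessed to be one typical of cyclic double hydrogen transfers to ketones.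

Now I walk the path. I fix my conventions before any number: unless something else is named, an energy here is an electronic energy at B3LYP-D3(BJ)/def2-SVP in the gas phase, and a barrier is counted from the complex of the two partners. And bond orders are Wiberg bond orders in the IAO basis.

I stop on the way up and look at both hydrogens between their two heavy atoms: at 23% of the stretch of the path in which the bonds change the electronic energy at B3LYP-D3(BJ)/def2-SVP in the gas phase is 29.0 kcal/mol above the complex of the two partners, with C7-H3 at 1.63 Å (bond order 0.14), O2-H4 at 1.54 Å (0.13), C3-H3 at 1.13 Å (0.78), N4-H4 at 1.02 Å (0.78).

Next I want the top. For the climb the calculation gives a barrier in electronic energy above the complex of the two partners at B3LYP-D3(BJ)/def2-SVP in the gas phase that comes to 46.1 kcal/mol. With the second functional on the same geometry I get a barrier in electronic energy above the complex of the two partners at ωB97M-V/def2-TZVP//B3LYP-D3(BJ)/def2-SVP in the gas phase that comes to 53.1 kcal/mol. On the height, the blind forecast of 31.0 kcal/mol for the barrier in electronic energy above the complex of the two partners at B3LYP-D3(BJ)/def2-SVP in the gas phase lies 15.1 kcal/mol under the calculated value.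

Where on the stretch is the top? The transition state lies at 47% of the stretch of the path in which the bonds change. The blind forecast that the transition state would be late does not hold: judged by how far the bond changes have come, the transition state is central.

Do the two breaking bonds go one by one? In the computed bond orders, along the path C3-H3 and N4-H4 change together. As to the shape of the path, the blind forecast that the path would run in two stages does not hold: the path has a single stage.

Then the two bonds at H3. The forecast that C3-H3 would change before C7-H3 along the path stays open: the calculation does not settle it.

One more stop, past the top, where I look at the same four distances again: at 74% of the stretch of the path in which the bonds change the electronic energy at B3LYP-D3(BJ)/def2-SVP in the gas phase is 33.8 kcal/mol above the complex of the two partners, with C7-H3 at 1.12 Å (bond order 0.81), O2-H4 at 1.00 Å (0.70), C3-H3 at 1.70 Å (0.10), N4-H4 at 1.56 Å (0.18).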